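I start at the reactant end of the path, with the drawn structures in front of me. The step as drawn: `CCOC(=O)C(C)(C)[CH:3]=[O+:5][BH3-:4]>>CCOC(=O)C(C)(C)[CH2:3][O:5][BH2:4]`. I read the left side atom by atom. C3 carries one hydrogen and a double bond to O5. O5 is bonded to B4 as well and bears the positive formal charge. B4 bears the negative formal charge and carries three hydrogens, and H4 is one of them. The other neighbour of C3 is a carbon with two methyl groups and the ethyl ester group. The drawing changes nothing in that part of the molecule.

Now the right side. C3 carries two hydrogens, and H4 is one of them. O5 has single bonds to C3 and to B4. B4 carries two hydrogens. Both formal charges are gone. I commit to the bookkeeping: H4-C3 forms, B4-H4 breaks, and C3-O5 drops to a single bond. B4-O5 is drawn single on both sides. The step drawn here, read from left to right, is a hydride shift from boron to carbon in the Lewis adduct of a borane and a carbonyl compound.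

H4 is bonded to B4 on the left side and to C3 on the right side. Energies and bond orders come from the calculation. Unless the sentence names something else, read every energy as electronic energy at B3LYP-D3(BJ)/def2-SVP in the gas phase and every barrier as measured from the minimum at the reactant end of the path. Bond orders are Wiberg bond orders in the IAO basis.

Now the height. How high is the barrier for moving H4 from B4 to C3? The calculation finds a barrier that comes to 15.7 kcal/mol in electronic energy above the minimum at the reactant end of the path at B3LYP-D3(BJ)/def2-SVP in the gas phase. Beside it stands a barrier that comes to 13.9 kcal/mol in electronic energy above the minimum at the reactant end of the path at ωB97M-V/def2-TZVP//B3LYP-D3(BJ)/def2-SVP in the gas phase.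

I fix those and turn to the saddle point itself. Where does the transition state lie? The transition state lies at 6% of the stretch of the path in which the bonds change. And how far have H4-C3 and B4-H4 changed at the transition state? The two forming and breaking bonds have made 8% of their change in bond order at the transition state, on average: by that measure (under 40% early, over 60% late) it is early; where it lies on the way, in per cent of the stretch, is another measure. The path runs in one stage.

Now I walk the path point by point. I look at H4, between B4 and C3: 1% of the way along the stretch of the path in which the bonds change, the electronic energy at B3LYP-D3(BJ)/def2-SVP in the gas phase lies 15.6 kcal/mol above the minimum at the reactant end of the path; H4-C3 measures 2.12 Å (bond order 0.05), B4-H4 measures 1.24 Å (0.89).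

I stay with H4-C3 and B4-H4 and go on along the path. 99% of the way along that stretch, the energy lies at -11.6 kcal/mol; H4-C3 measures 1.12 Å (bond order 0.88), B4-H4 measures 2.01 Å (0.04). From the point at 99% of that stretch the energy has 27.0 kcal/mol yet to fall to the minimum at the product end of the path. The calculation gives a reaction energy of -38.6 kcal/mol in electronic energy between the minima at the two ends of the path at B3LYP-D3(BJ)/def2-SVP in the gas phase.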